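Frontier orbitals to start with, for this step: `C[Se:2]C1OCCO1.FC(F)(F)[C:7](=[O:1])[O:5][OH:6]>>C[Se@:2](C1OCCO1)=[O:6].FC(F)(F)[C:7]([OH:1])=[O:5]`. As drawn, from left to right, this step is an oxidation of a selenide to the selenoxide by a peracid. Partner A is `C[Se:2]C1OCCO1`, which bears Se2, and partner B is `[O:1]=[C:7]([O:5][OH:6])C(F)(F)F`, which bears O1, H6, O5, O6 and C7.

Partner A has the HOMO of partner A at -5.8 eV at B3LYP-D3(BJ)/def2-SVP and the LUMO of partner A at 0.4 eV at B3LYP-D3(BJ)/def2-SVP. Partner B has the HOMO of partner B at -8.7 eV at B3LYP-D3(BJ)/def2-SVP and the LUMO of partner B at -1.7 eV at B3LYP-D3(BJ)/def2-SVP. Setting the two pairings side by side, the gap from the HOMO of partner B to the LUMO of partner A at B3LYP-D3(BJ)/def2-SVP, 9.0 eV, is larger than the gap from the HOMO of partner A to the LUMO of partner B at B3LYP-D3(BJ)/def2-SVP, 4.1 eV.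

Now the drawing. The ring in partner A is five-membered, with two oxygen atoms. Se2 carries that ring at the carbon between those oxygens, and also a methyl group. In partner B, C7 carries a trifluoromethyl group, the carbonyl oxygen O1 and the chain O5, O6, H6. Se2-O6 forms and H6-O1 forms. O6-H6 breaks and O6-O5 breaks. O5-C7 rises to a double bond and C7-O1 drops to a single bond. So O6 ends up on selenium and H6 ends up on O1. How far has each bond come at the saddle point? Does H6 travel in the same motion as O6?

The optimised structure has Se2-O6 at 2.59 Å and H6-O1 at 1.96 Å and O6-H6 at 0.98 Å and O6-O5 at 1.61 Å at the transition state. For comparison, the path starts from O6-H6 at 1.00 Å at the reactant end of the path. By bond order is meant the Wiberg bond order in the IAO basis, by charge the IAO charge, at B3LYP-D3(BJ)/def2-SVP. Se2-O6 stands at 16% of its change in bond order at the transition state, and O6-O5 stands at 25% of its change in bond order. And the hydrogen? H6-O1 stands at 9% of its change in bond order, while O6-H6 stands at -13% of its change in bond order. Along the path O6-H6 lags behind O6-O5, and along the path O6-H6 lags behind Se2-O6. Along the path H6-O1 and O6-H6 change together. The path runs in two stages through a single transition state, with no minimum between them.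

Where between reactant and product does the saddle point lie? On average the four forming and breaking bonds stand at 9% of their change in bond order at the transition state, and the transition state is early. What moves in the motion across it? The calculation has a single imaginary frequency of 266i cm-1. Se2-O6 makes up 50% of the stretching of the four forming and breaking bonds in the imaginary mode, and O6-O5 makes up 46% of the stretching of the four forming and breaking bonds in the imaginary mode.

Back to the orbitals: which partner gives electrons? Partner A has given up 0.23 e of charge at the transition state, and partner B has taken up 0.23 e of charge at the transition state.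

On to energies. What follows is electronic energy at ωB97M-V/def2-TZVP on geometries from B3LYP-D3(BJ)/def2-SVP in the gas phase, with each barrier counted from the separated molecules, wherever nothing else is named. What does it cost to bend each partner into shape? The electronic distortion energy of partner A at B3LYP-D3(BJ)/def2-SVP in the gas phase, 1.1 kcal/mol, is smaller than that of partner B, 7.8 kcal/mol. Against that cost stands an electronic interaction energy of -15.2 kcal/mol between the two distorted partners at the transition state at B3LYP-D3(BJ)/def2-SVP in the gas phase.

How high is the climb? The computed step has a 3.2 kcal/mol barrier in electronic energy above the separated molecules at ωB97M-V/def2-TZVP//B3LYP-D3(BJ)/def2-SVP in the gas phase. And where does the step end? It closes with a reaction energy that comes to -33.3 kcal/mol in electronic energy between the separate, relaxed molecules of the two sides at ωB97M-V/def2-TZVP//B3LYP-D3(BJ)/def2-SVP in the gas phase.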